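`FC(F)(F)c1ccc([C:7]2=[CH:5][C@H:1]3O[C@@H:8]2[CH:3]=[CH:2]3)cc1`

The bonds that have to break are C1-C5 and C8-C7, in the step `FC(F)(F)c1ccc([C:7]2=[CH:5][C@H:1]3O[C@@H:8]2[CH:3]=[CH:2]3)cc1>>FC(F)(F)c1ccc([C:7]#[CH:5])cc1.o1[cH:1][cH:2][cH:3][cH:8]1`. The step drawn here, read from left to right, is a retro-Diels-Alder loss of an alkyne from a 7-oxanorbornadiene to a furan. On the left stands one molecule, a bicycle with C1 and C8 as its bridgeheads. Three bridges join these two atoms: a lone oxygen, the carbons C2 and C3 with a double bond between them, and the carbons C5 and C7 with a double bond of their own. On the right stand two molecules. One is a terminal alkyne with C7 and C5 as its alkyne carbons. The other is unsubstituted furan, a five-membered ring made of the oxygen and the carbons C1, C2, C3 and C8. No bond forms between atoms that were apart on the left. C7-C5 rises to a triple bond. C2-C3 drops to a single bond, and C1-C2 and C3-C8 each rise to a double bond. The two breaking bonds are unlike in the drawing: C1-C5 ends at the carbon that carries a hydrogen, C8-C7 at the carbon that carries the phenyl ring. That ring bears a trifluoromethyl group para to C7, and the hydrogen on C5 becomes the terminal hydrogen of the alkyne. C1 and C8 carry one hydrogen each, and each is a stereocentre as drawn on the left; in furan neither is. Each reaction energy is the difference between the separate, relaxed molecules of the two sides: what the product side has, less what the reactant side has; the class is one in which one molecule becomes two; the level is B3LYP-D3(BJ)/def2-SVP in the gas phase, for geometries and harmonic frequencies too; each species counts as an ideal gas at 1 atm, 298.15 K. The electronic reaction energy of this step, 12.6 kcal/mol, becomes -3.8 kcal/mol in free energy: the correction amounts to -16.4 kcal/mol. By itself the entropy term is -14.0 kcal/mol: each of the two products has translation and rotation of its own, where the one reactant had a single share; the remaining -2.4 kcal/mol of the correction comes from zero-point energy and thermal enthalpy. Whatever the class, over 8,144 computed steps in which one molecule becomes two, the largest with 24 non-hydrogen atoms, the corrections have their median at -15.1 kcal/mol; -17.1 kcal/mol to -13.3 kcal/mol holds four in five; for a similar step of a class not counted here: take 15.1 kcal/mol off its electronic reaction energy; margin 2.0 kcal/mol. That margin comes from the steps counted, most of which lose a small molecule, and does not hold for every class: many steps that split a molecule take off about 18 kcal/mol. In this class by itself 242 steps are counted: a median correction of -15.6 kcal/mol, with four in five from -17.3 kcal/mol to -14.8 kcal/mol; this step lies inside that range. The reaction energy in free energy of a further step of this class is estimated by its electronic reaction energy less 15.6 kcal/mol, the margin being 1.7 kcal/mol, that range's farthest reach from its median; both margins are on the correction between the two kinds of energy, neither on the level's own error. The coarser rule, worked on this step, gives -2.5 kcal/mol where the calculation has -3.8 kcal/mol: 1.3 kcal/mol apart, inside the coarser rule's margin of 2.0 kcal/mol. The class's rule, worked likewise: 12.6 kcal/mol less 15.6 kcal/mol gives -3.0 kcal/mol, 0.8 kcal/mol from the computed -3.8 kcal/mol, inside the class's margin of 1.7 kcal/mol; on this step the class's rule is the closer of the two.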